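`O=[c:1]1[o:9][n:8][c:2]([CH2:4]c2ccccc2F)[o:5]1`

C4-N8 has to be made, and C4-C2, N8-O9 and C1-O5 have to be broken, in the step `O=[c:1]1[o:9][n:8][c:2]([CH2:4]c2ccccc2F)[o:5]1>>O=[C:1]=[O:9].Fc1ccccc1[CH2:4][N:8]=[C:2]=[O:5]`. As drawn, from left to right, this step is a loss of carbon dioxide from a dioxazolone to an isocyanate (the Lossen type).

What is the reactant? The molecule `O=[c:1]1[o:9][n:8][c:2]([CH2:4]c2ccccc2F)[o:5]1` is built on a five-membered ring of two carbons, one nitrogen and two oxygens. C1 stands between O5 and O9 and carries a doubly bonded oxygen outside the ring. O9 is joined to N8, N8 to C2, and C2 to O5.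

What is attached at C2? This ring carbon bears the methylene carbon C4. C4 in turn bears a benzene ring with a fluorine on the carbon next to the point of attachment.

What stands on the product side? There are two molecules: carbon dioxide `O=[C:1]=[O:9]`, made up of C1, O9 and the oxygen that was outside the ring, and the isocyanate `Fc1ccccc1[CH2:4][N:8]=[C:2]=[O:5]`, in which C4 is bonded to N8, N8 to C2, and C2 to O5.

What becomes of the atoms of the ring? C4 passes from C2 to N8, with its fluorinated benzene ring still attached. O9-C1 rises to a double bond, and C2-O5 rises to a double bond as well.

The comparison is of electronic energies in the gas phase; one set of geometries, optimised at B3LYP-D3(BJ)/def2-SVP, serves both levels; each reaction energy is taken between the separate, relaxed molecules of the two sides. For this step the calculation gives a reaction energy of -39.0 kcal/mol at B3LYP-D3(BJ)/def2-SVP and of -42.9 kcal/mol at B3LYP-D3(BJ)/def2-TZVP; that is a shift of -3.9 kcal/mol. Among the 256 steps counted for this class, the median shift is -3.9 kcal/mol, with eight of ten between -4.5 kcal/mol and -3.5 kcal/mol; this step is among those counted and lies inside that span. As to a further step of the class, the class's rule gives its reaction energy at B3LYP-D3(BJ)/def2-TZVP as the one at B3LYP-D3(BJ)/def2-SVP less 3.9 kcal/mol, give or take 0.6 kcal/mol, as far as that span reaches from the median; the margin is on the shift between the two levels alone, not on how accurate either level is. Worked on this step, -39.0 kcal/mol less 3.9 kcal/mol makes -42.9 kcal/mol: the value at B3LYP-D3(BJ)/def2-TZVP, to the tenth.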